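Shown `COCc1cccc[n:8]1.C/C=C/[CH2:3][Cl:6]>>C/C=C/[CH2:3][n+:8]1ccccc1COC.[Cl-:6]`, the forecaster reasoned that N8 would keep the attacking power of a ring nitrogen with no group beside it. The step drawn here, read from left to right, is a Menshutkin-type alkylation of an azine at nitrogen by an alkyl halide. Partner A is `COCc1cccc[n:8]1`, which bears N8, and partner B is `C/C=C/[CH2:3][Cl:6]`, which bears C3 and Cl6. Partner A has a six-membered ring, and a methoxymethyl group stands on the ring carbon next to N8. In partner B, C3 is a methylene carbon joined to Cl6 and to a carbon-carbon double bond, which carries a methyl group at its far end. Two bonds change: N8-C3 forms and C3-Cl6 breaks.

The forecaster thought the methoxymethyl group would donate only weakly through its saturated carbon. That group should still raise the barrier somewhat against an unsubstituted ring. The forecaster judged substitution at C3 to be easier than at a plain primary carbon, since the adjacent double bond should stabilise a partly cationic transition state. The forecaster inferred one definite barrier from three factors: a good nucleophile, an activated electrophile and a penalty from the group beside N8. The forecaster pictured C3-Cl6 stretched beyond its normal length at the transition state and N8-C3 still long. The forecaster reasoned that charge separation would grow along the path, and that the polar medium would stabilise the more charged geometries. The forecaster concluded that the transition state would be central.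

What the calculation holds comes one item at a time, beginning with the geometry. It locates a saddle point with a single imaginary frequency of 259i cm-1, and the path has a single stage. The motion in that mode is shared between the two bonds: N8-C3 makes up 48% of the stretching of the two forming and breaking bonds in the imaginary mode, and C3-Cl6 makes up 52% of the stretching of the two forming and breaking bonds in the imaginary mode.

Now the breaking bond. Partner B enters the path with C3-Cl6 measuring 1.86 Å at the reactant end of the path. At the saddle point the optimised structure has C3-Cl6 measuring 2.48 Å at the transition state. The forecast of 2.35 Å for C3-Cl6 is 0.13 Å shorter than the calculated value and counts as a hit. Turning to the forming bond, the same structure has N8-C3 measuring 2.36 Å. The forecast of 2.15 Å for N8-C3 is 0.21 Å shorter than the calculated value. The cationic product has N8-C3 measuring 1.50 Å at the product end of the path.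

Bond orders are Wiberg bond orders in the IAO basis and charges are IAO charges, at B3LYP-D3(BJ)/ma-def2-SVP (with p functions on hydrogen). The transition state shows a bond order of 0.21 for N8-C3 at the transition state and a bond order of 0.36 for C3-Cl6. N8-C3 has made 23% of its change in bond order, while C3-Cl6 has made 61% of its change in bond order. The two forming and breaking bonds have made 42% of their change in bond order on average, with a synchronicity of 0.54 at the transition state. The blind forecast that the transition state would be central holds: this is a central transition state.

The charges on the reacting atoms come next. The calculation places a charge of -0.21 e on Cl6 at the reactant end of the path and a charge of -0.71 e on Cl6 at the transition state. On the attacking side stand a charge of -0.34 e on N8 at the reactant end of the path and a charge of -0.23 e on N8 at the transition state. At the carbon under attack the values are a charge of -0.19 e on C3 at the reactant end of the path and a charge of -0.06 e on C3 at the transition state. Counted by molecule, partner A has given up 0.18 e of charge at the transition state, and partner B has taken up 0.18 e of charge at the transition state. Among the frontier orbitals, the gap from the HOMO of partner B to the LUMO of partner A at B3LYP-D3(BJ)/ma-def2-SVP (with p functions on hydrogen), 6.0 eV, is smaller than the gap from the HOMO of partner A to the LUMO of partner B at B3LYP-D3(BJ)/ma-def2-SVP (with p functions on hydrogen), 6.4 eV.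

The energies remain. Here unless something else is named, an energy here is an electronic energy at ωB97M-V/def2-TZVP on geometries from B3LYP-D3(BJ)/ma-def2-SVP (with p functions on hydrogen) in a conductor-like polarizable continuum model of acetonitrile, and a barrier is counted from the complex of the two partners; the geometries were optimised in that medium too. The electronic distortion energy of partner B at B3LYP-D3(BJ)/ma-def2-SVP (with p functions on hydrogen) in a conductor-like polarizable continuum model of acetonitrile, 13.7 kcal/mol, is larger than that of partner A, 0.4 kcal/mol. Against those costs stands an electronic interaction energy of -6.7 kcal/mol between the two distorted partners at the transition state at B3LYP-D3(BJ)/ma-def2-SVP (with p functions on hydrogen) in a conductor-like polarizable continuum model of acetonitrile. The reaction as a whole comes with a reaction energy of -11.5 kcal/mol in electronic energy between the minima at the two ends of the path at ωB97M-V/def2-TZVP//B3LYP-D3(BJ)/ma-def2-SVP (with p functions on hydrogen) in a conductor-like polarizable continuum model of acetonitrile. What is left is the height of the saddle point. The barrier in electronic energy above the complex of the two partners in a conductor-like polarizable continuum model of acetonitrile, always with the saddle point and the minima on both sides as optimised at B3LYP-D3(BJ)/ma-def2-SVP (with p functions on hydrogen), comes to 13.1 kcal/mol at B3LYP-D3(BJ)/ma-def2-SVP (with p functions on hydrogen), 15.5 kcal/mol at B3LYP-D3(BJ)/def2-TZVP, 19.6 kcal/mol at PBE0-D3(BJ)/def2-TZVP, 21.9 kcal/mol at ωB97X-D/def2-TZVP and 22.1 kcal/mol at ωB97M-V/def2-TZVP. The blind forecast of 22.0 kcal/mol for the barrier in electronic energy above the complex of the two partners at ωB97M-V/def2-TZVP//B3LYP-D3(BJ)/ma-def2-SVP (with p functions on hydrogen) in a conductor-like polarizable continuum model of acetonitrile lies 0.1 kcal/mol under the calculated value and counts as a hit.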